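`CC[N-:5]/[N+:6](C)=[N:1]/C.CO[C:2]#[CH:8]>>CC[N:5]1[N:6](C)[N:1](C)[CH:8]=[C:2]1OC`

`CC[N-:5]/[N+:6](C)=[N:1]/C.CS[C:2]#[CH:8]>>CC[N:5]1[N:6](C)[N:1](C)[CH:8]=[C:2]1SC`

One class holds both reactions shown: taken from left to right as drawn, either one is a 1,3-dipolar cycloaddition of an azimine to an alkyne.

The methoxy member and the methylthio member start from one and the same azimine, a chain of three nitrogens with an ethyl group on the negatively charged N5, a methyl group on the positively charged N6 and a methyl group on N1. Its partner on the left-hand side is in each case a terminal alkyne, with its hydrogen on C8. On the right-hand side stands a single molecule in each case, built around a five-membered ring of N5, N6, N1, C8 and C2. Two bonds are new there, N1-C8 and N5-C2, and they close that ring. No bond on the left-hand side is lost outright. N1-N6 drops to a single bond from a double bond, C8-C2 is a double bond where the alkyne had a triple bond, and the charges on N5 and N6 are gone. The one group that changes is the one on C2: methoxy, attached through oxygen, in the methoxy member, and methylthio, attached through sulfur, in the methylthio member. On both sides it sits directly on an atom whose bonds change: on the left on the alkyne carbon, on the right on the ring carbon between N5 and C8.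

The four numbers rest on the structures optimised at B3LYP-D3(BJ)/def2-SVP; only the level changes; the reaction energies stay electronic and in the gas phase; a difference of 1.0 kcal/mol or less is too close to call; above that, the lower reaction energy is the more negative or less positive one; both reaction energies are defined alike: the difference between the separate, relaxed molecules of the two sides, with the left-hand side subtracted.

For the reaction energy at B3LYP-D3(BJ)/def2-SVP the calculation returns -62.6 kcal/mol for the methoxy member and -57.5 kcal/mol for the methylthio member; the two differ by 5.1 kcal/mol, with the methoxy member the lower.

At B3LYP-D3(BJ)/def2-TZVP the reaction energy of the methoxy member is -54.3 kcal/mol and that of the methylthio member -48.4 kcal/mol; the two differ by 5.9 kcal/mol, with the methoxy member the lower.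

On paper, the methylthio member's reaction forwards and the methoxy member's backwards add up to an exchange, whose energy is the methylthio member's reaction energy less the methoxy member's.

Between B3LYP-D3(BJ)/def2-SVP and B3LYP-D3(BJ)/def2-TZVP the shifts in reaction energy are +8.3 kcal/mol for the methoxy member, +9.1 kcal/mol for the methylthio member; with its sign, the difference is +5.1 kcal/mol before and +5.9 kcal/mol after the change, 0.8 kcal/mol apart.

The count for this class covers 590 pairs built from 390 reactions: a pair's difference changes by a median of 1.1 kcal/mol, against 9.5 kcal/mol for a reaction energy alone, both as sizes; in eight pairs out of ten the change is 1.8 kcal/mol or less; for the 463 pairs that can be ranked at B3LYP-D3(BJ)/def2-SVP, the ranking at B3LYP-D3(BJ)/def2-TZVP is the same in 425, reversed in none and too close to call in 38; this pair was itself counted for the class.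

In the case of one more pair from this class, the difference at B3LYP-D3(BJ)/def2-SVP serves as the estimate at B3LYP-D3(BJ)/def2-TZVP, to within 1.8 kcal/mol eight times out of ten; in 425 of the 463 ranked pairs the lower member stays the same; for a single reaction energy the median shift is 9.5 kcal/mol: at least twice a difference's 1.1 kcal/mol; agreement between the two settings is counted; the accuracy of either level is a separate matter.

Held against that rule, this pair's difference changes by 0.8 kcal/mol, within the rule's 1.8 kcal/mol; the methoxy member stays the lower member, at B3LYP-D3(BJ)/def2-SVP and at B3LYP-D3(BJ)/def2-TZVP.

How often such an estimate holds was counted on some computed cases of the class; for further cases it may hold less often.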